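In `[H]/N=[CH:2]/[CH:7](C[C:1](C)=[O:3])[NH2:8]>>[H]/N=[CH:2]/[C:1](C)(C/[CH:7]=[N:8]/[H])[OH:3]`, the bonds to be made are C1-C2 and O3-H8, and the bonds to be broken are C7-C2 and N8-H8. A carbon-carbon bond forms, a hydrogen-oxygen bond forms, a carbon-carbon bond breaks, a hydrogen-nitrogen bond breaks, a carbon-nitrogen single bond becomes a double bond and a carbon-oxygen double bond becomes a single bond: this step and the other members of its class, steps that start from one molecule, taken from a public data set and computed anew, share this pattern of bonds. Of a structure only the changing bonds, and which of them have an atom in common, decide on membership; 10 non-hydrogen atoms is the largest member's size.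

What does the reactant carry at these atoms? It is an open chain. C1 is a ketone carbon, with its double bond to O3, a methyl group and a methylene group. That methylene group links C1 to C7. C7 bears one hydrogen and an amino group, whose nitrogen is N8 and whose hydrogen H8 is one of two on that nitrogen. C2 hangs on C7 and is an imine carbon, with one hydrogen and a double bond to a nitrogen that bears one hydrogen.

Which atoms take part in the change? C2 passes from C7 to C1, and H8 passes from N8 to O3. C7-N8 rises to a double bond, and C1-O3 drops to a single bond. At the saddle point, C1, C2, C7, N8, H8 and O3 form a ring of six atoms.

What is new in the product, `[H]/[N:8]=[CH:7]/C[C:1](C)([OH:3])/[CH:2]=N/[H]`? C1 is now an alcohol carbon, bearing C2 and the hydroxyl group of O3 and the former H8. C7 is now a second imine carbon, and N8 bears one hydrogen.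

The geometries come from B3LYP-D3(BJ)/def2-SVP; the barriers, electronic energies in the gas phase, count from the minimum at the reactant end of the path.

This step's barrier is 66.2 kcal/mol at M06-2X/def2-TZVP and 66.4 kcal/mol at ωB97M-V/def2-TZVP: it moves by +0.2 kcal/mol. Over 60 steps of the class, computed alike, that change has a median of +0.2 kcal/mol; its middle eight tenths run from -0.9 kcal/mol to +2.9 kcal/mol: this step lies inside that span. The class's median move is small, +0.2 kcal/mol, so it is the allowance that counts; what carries over to a next step computed alike is the barrier at M06-2X/def2-TZVP plus the class's median, with an allowance of 2.7 kcal/mol, as an estimate of the barrier at ωB97M-V/def2-TZVP: the sum lay that near in eight of ten or more of the steps counted. Two distances for this step: 0.2 kcal/mol between its barriers at M06-2X/def2-TZVP and at ωB97M-V/def2-TZVP as they stand, 0.0 kcal/mol once the median is added (66.4 kcal/mol): the latter is within the allowance. This step is itself among the 60 steps counted.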